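What exactly changes in this selenium compound, and how far does its barrier depend on the calculation behind it?

Look at which groups sit around the reacting atoms in the reaction as drawn: `Cc1ccc([CH2:2][CH2:4][Se@@:7](C)=[O:1])cc1>>Cc1ccc([CH:2]=[CH2:4])cc1.C[Se:7][OH:1]`. As drawn, from left to right, this step is a selenoxide syn elimination.

The reactant is a two-carbon chain strung between a benzene ring and selenium, and the ring carries a methyl group on the position opposite the chain. Both C2 and C4 are methylene carbons. C2 stands on the ring, and besides the ring it bears C4 and two hydrogens, of which H2 is the one that moves. C4 bears two hydrogens and stands between C2 and Se7. Se7 carries three groups as drawn: C4, a methyl group and O1, with O1 joined to selenium by a double bond. The drawing marks selenium as a stereocentre and shows no formal charges.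

Five bonds change between named atoms, all in the same step. The H2-C2 bond breaks, and H2 goes to oxygen: H2-O1 is a new bond. The C4-Se7 bond breaks, which parts selenium from the chain, while O1 stays on Se7 and O1-Se7 drops to a single bond. C2-C4 rises to a double bond, giving `[CH2:4]=[CH:2]c1ccc(C)cc1`, in which C2 bears the ring and one hydrogen and C4 bears two hydrogens. Selenium leaves as `C[Se:7][OH:1]`, in which Se7 bears its methyl group and O1, and O1 bears the former H2.

On geometries from B3LYP-D3(BJ)/def2-SVP throughout: electronic energies in the gas phase, with barriers from the reactant at its lowest located minimum. Between M06-2X/def2-TZVP and ωB97M-V/def2-TZVP this step's barrier moves by +1.0 kcal/mol: from 24.8 kcal/mol to 25.8 kcal/mol. For that change the class's median is +0.8 kcal/mol over 57 steps computed alike; eight of ten lie between +0.4 kcal/mol and +1.1 kcal/mol; this step lies inside that span. A next step of this class computed alike: its barrier at M06-2X/def2-TZVP plus the class's median, give or take 0.4 kcal/mol, is what to expect at ωB97M-V/def2-TZVP: it held in eight of ten or more of these steps. For this step too the sum came within the allowance: 25.6 kcal/mol, 0.2 kcal/mol from its barrier at ωB97M-V/def2-TZVP; taken as it is, the barrier at M06-2X/def2-TZVP misses that at ωB97M-V/def2-TZVP by 1.0 kcal/mol; this step is one of the 57 steps counted.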